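A methyl group on one end of a three-atom chain, a trifluoromethyl group on the other end, and a difluorophenyl ring on a cyano carbon: these are the groups at the reacting atoms in `C[N-:8][N+:9]#[C:3]C(F)(F)F.Fc1cc(F)cc([C:1]#[N:2])c1>>C[n:8]1[n:9][c:3](C(F)(F)F)[n:2][c:1]1-c1cc(F)cc(F)c1`. As drawn, from left to right, this step is a 1,3-dipolar cycloaddition of a nitrile imine to a nitrile.

The nitrile imine `C[N-:8][N+:9]#[C:3]C(F)(F)F` is an open chain running N8, N9, C3. N8 bears the methyl group and the formal negative charge. N9, the central atom, bears the formal positive charge and no substituent, and it is joined to C3 by a triple bond as drawn. C3 bears the trifluoromethyl group, so neither end of the chain carries a hydrogen. In the nitrile `Fc1cc(F)cc([C:1]#[N:2])c1`, C1 is joined to N2 by a triple bond and to a benzene ring, and N2 is a terminal atom with no substituent. The ring carries two fluorine atoms, each meta to the cyano group, and the ring carbon between them bears a hydrogen.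

Two bonds form between the partners. C3-N2 joins the carbon end of the chain to the nitrile nitrogen, and N8-C1 joins the methylated nitrogen to the nitrile carbon. C3-N9 and N2-C1, each drawn as a triple bond in its reactant, are no longer triple in the product. New in the product `C[n:8]1[n:9][c:3](C(F)(F)F)[n:2][c:1]1-c1cc(F)cc(F)c1` is a five-membered triazole ring of N8, N9, C3, N2 and C1, free of formal charges, in which N8 bears the methyl group, C3 the trifluoromethyl group and C1 the difluorophenyl ring.

Electronic energies in the gas phase, barriers from the separated molecules; both levels on geometries from B3LYP-D3(BJ)/def2-SVP. From B3LYP-D3(BJ)/def2-SVP to ωB97M-V/def2-TZVP this step's barrier goes from 4.0 kcal/mol to 8.6 kcal/mol: by +4.6 kcal/mol. In its class, 32 steps computed alike, the same change comes to +3.8 kcal/mol in the median and to between +2.6 kcal/mol and +4.9 kcal/mol in eight of ten: this step lies inside that span. For a next step of this class computed alike: add the class's median to the barrier at B3LYP-D3(BJ)/def2-SVP and allow for 1.2 kcal/mol: in eight of ten or more of these steps the sum lay that near the barrier at ωB97M-V/def2-TZVP. On this step itself 4.0 kcal/mol with the median added gives 7.8 kcal/mol, 0.8 kcal/mol from the 8.6 kcal/mol at ωB97M-V/def2-TZVP: within that allowance; with nothing added the two barriers lie 4.6 kcal/mol apart; this step is one of the 32 steps counted.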